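`CC(C)(C)O[C@H:6]1[CH:2]=[CH:5][CH2:3]1`

The bonds at stake are C6-C3, C6-C2, C5-C3 and C2-C5, all in `CC(C)(C)O[C@H:6]1[CH:2]=[CH:5][CH2:3]1>>CC(C)(C)O/[CH:6]=[CH:2]/[CH:5]=[CH2:3]`. The step drawn here, read from left to right, is an electrocyclic ring opening of a cyclobutene. The reactant has a four-membered ring of carbon atoms, with C6, C2, C5 and C3 in that order around it and C3 closing back onto C6. Inside the ring, C2 and C5 share the one double bond, and each of these two carbons bears one hydrogen. C3 is a methylene group with two hydrogens, bonded to C5 and to C6. C6 is the substituted ring carbon: it bears one hydrogen and the oxygen of a tert-butoxy group. With four different groups around it, C6 is a stereocentre, drawn with one definite configuration. The ring has no other substituent. The tert-butyl group and its bond to oxygen stay as they are in the step, and the oxygen stays on C6. C6-C3 breaks, the one bond lost, and the ring opens with it. C6-C2 rises to a double bond. C5-C3 rises to a double bond. C2-C5 drops to a single bond. The product is an open chain of four carbons, a diene, in which C6 now bears the oxygen, one hydrogen and a double bond to C2, and is a stereocentre no longer. C3 is now a methylene end. Across C6-C2, the oxygen and C5 are drawn trans. Geometries from B3LYP-D3(BJ)/def2-SVP; on them electronic energies in the gas phase, barriers from the reactant at its lowest located minimum. -1.7 kcal/mol: by so much this step's barrier moves from B3LYP-D3(BJ)/def2-SVP, 23.4 kcal/mol, to B3LYP-D3(BJ)/def2-TZVP, 21.7 kcal/mol. For that change the class's median is -2.1 kcal/mol over 208 steps computed alike; eight of ten lie between -2.4 kcal/mol and -1.6 kcal/mol; this step lies inside that span. For a next step of this class computed alike: add the class's median to the barrier at B3LYP-D3(BJ)/def2-SVP and allow for 0.5 kcal/mol: so near the sum came to the barrier at B3LYP-D3(BJ)/def2-TZVP in eight of ten or more of these steps. This step's own sum, 21.3 kcal/mol, misses its barrier at B3LYP-D3(BJ)/def2-TZVP by 0.4 kcal/mol: within the allowance.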